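`C[CH:8]=[CH2:9].N[CH:1]([NH2:3])[NH2:4]`

Look at the two structures with me, with nothing but the drawing to go on. The forecaster thought at once of a group transfer around a closed loop of atoms. It pictured the electrons shifting round that loop in a single sweep. Which atoms make up the loop? H4, N4, C1, N3, C9 and C8, as you can read off the drawing yourself.

Let me set out what the drawing requires. One carbon, C1, carries three nitrogens. N3 leaves it, so C1-N3 breaks, and N3-C9 forms at the terminal carbon of the alkene. On the neighbouring nitrogen N4-H4 breaks, and H4-C8 forms at the internal carbon, the one that bears the methyl group. C1-N4 rises to a double bond, and C8-C9 drops to a single bond.

How high would the climb be? The forecaster reasoned that the amino group left on C1 should help the new carbon-nitrogen double bond by conjugation, and that this should ease the barrier somewhat. It thought that giving up a carbon-nitrogen bond, an N-H bond and the pi bond of the alkene in the same step would still be costly. The forecaster judged the alkene a poor partner for such a transfer, and it expected no help from the methyl group.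

And the geometry? The forecaster assumed that the hydrogen in a loop of this kind would be caught roughly midway between the atom it leaves and the atom it joins. Both bonds to H4 were therefore expected to be stretched. The forecaster reasoned that the breaking of the carbon-nitrogen bond would trail, and that the reaction should give off only a moderate amount of energy. From these two thoughts it concluded that the transition state should be central.

Now to the calculation, and names come before anything else: partner A is `N[CH:1]([NH2:3])[NH2:4]`, which bears C1, N3, N4 and H4, and partner B is `[CH2:9]=[CH:8]C`, which bears C8 and C9. The reaction, with its labels, is `C[CH:8]=[CH2:9].N[CH:1]([NH2:3])[NH2:4]>>[H]/[N:4]=[CH:1]\N.C[CH2:8][CH2:9][NH2:3]`. At the saddle point the reacting atoms form a ring of six atoms.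

Begin where the forecaster was most specific, at the hydrogen. How far has H4 moved from its nitrogen? The bond starts with an N4-H4 distance of 1.02 Å at the reactant end of the path, and the optimised saddle point has an N4-H4 distance of 1.16 Å at the transition state. On that breaking bond, the forecast of 1.25 Å for N4-H4 is 0.09 Å longer than the calculated value and counts as a hit. What about the other side of the hydrogen? There the computed structure shows an H4-C8 distance of 1.66 Å, on the way to an H4-C8 distance of 1.10 Å at the product end of the path. The blind forecast of 1.45 Å for H4-C8 at the transition state is 0.21 Å shorter than the calculated value.

Turn next to the two bonds of N3. In the same structure you find an N3-C9 distance of 1.56 Å and a C1-N3 distance of 1.61 Å.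

Lengths tell you where the atoms are; how far has each bond changed? A word on terms is needed here: by bond order is meant the Wiberg bond order in the IAO basis, by charge the IAO charge. With that settled, N3-C9 stands at 83% of its change in bond order at the transition state, while C1-N3 stands at 24% of its change in bond order. For the hydrogen's pair of bonds, N4-H4 stands at 34% of its change in bond order, and H4-C8 stands at 32% of its change in bond order. You can also follow the sequence, where along the path H4-C8 lags behind N3-C9, and along the path N4-H4 and H4-C8 change together. Over the whole set, on average the four forming and breaking bonds stand at 43% of their change in bond order at the transition state. As to where the saddle point lies, the blind forecast that the transition state would be central holds: the transition state is central.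

Where does the charge go meanwhile? The calculation finds that partner A has given up 0.37 e of charge at the transition state. You see it at the internal carbon of the alkene, which has C8 with a charge of -0.11 e at the reactant end of the path and C8 with a charge of -0.46 e at the transition state.

That leaves the energy, and a convention has to come in front of it: barriers are counted from the complex of the two partners; unless something else is named they are given in electronic energy, in the gas phase, at B3LYP-D3(BJ)/def2-SVP. Between the ends of the path there is a reaction energy in electronic energy between the minima at the two ends of the path at B3LYP-D3(BJ)/def2-SVP in the gas phase that comes to -14.3 kcal/mol. How high is the pass between them? The computed profile has a barrier of 51.9 kcal/mol in electronic energy above the complex of the two partners at B3LYP-D3(BJ)/def2-SVP in the gas phase. Set against this number, the blind forecast of 38.0 kcal/mol for the barrier in electronic energy above the complex of the two partners at B3LYP-D3(BJ)/def2-SVP in the gas phase lies 13.9 kcal/mol under the calculated value.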